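`c1(cc(c([c:9]c1C(=O)C)OC[CH:4]=[CH2:2])O)C[C@@H](C)[C@@H](C)Cc1cc(O)c(O)cc1C(=O)C`

How high a barrier stands between the open valence at C9 and C2, the terminal carbon of the allyl group? Let us put the step on the board: `c1(cc(c([c:9]c1C(=O)C)OC[CH:4]=[CH2:2])O)C[C@@H](C)[C@@H](C)Cc1cc(O)c(O)cc1C(=O)C>>c1(cc(C[C@@H]([C@@H](Cc2c([c:9]3[CH2:2][CH:4]COc3c(c2)O)C(C)=O)C)C)c(cc1O)C(=O)C)O`. The drawing shows a closure of a six-membered ring by an aryl radical at an allyl group.

We read the reactant first. C9 is a ring carbon that carries no hydrogen and no substituent, only the open valence. One of its ring neighbours bears the acetyl group; the other bears the oxygen that holds the allyl group. That oxygen is attached to a methylene, the methylene is attached to C4, and C4 is double-bonded to C2.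

What has to change? One new bond, C2-C9, forms. C2-C4 becomes single, and in the product the open valence sits on C4, inside the new ring. Nothing is drawn as breaking.

That leaves two questions for the transition state. How far apart are C2 and C9 there? And how long is C2-C4 there, set beside the two drawn structures?

For the double bond we note C2-C4 measuring 1.32 Å at the reactant end of the path. The calculation gives C2-C9 of length 2.28 Å in the transition state, beside a C2-C4 distance of 1.35 Å in the transition structure. The closed ring shows C2-C9 of length 1.51 Å at the path's end, with C2-C4 at 1.49 Å at the product end of the path.

Now the energies: the scale is gas-phase free energy (1 atm, 298 K, low modes treated after Grimme), from the minimum on the reactant side. Coordinates and energies stem from a neural network potential, OrbMol v2.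

So how high is the barrier for this closure? We have a 9.5 kcal/mol barrier in the calculation. And where does the step finish? The computed step carries a -30.9 kcal/mol reaction energy between the path's two minima. The path was followed from a single starting conformer. The potential imitates ωB97M-V with def2-TZVPD.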